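Student: For `COc1ccc(Nc2ccc([N+](=O)[O-])c3ncn[c:4]([O-:8])c23)cc1Cl.[CH3:5][Cl:1]>>COc1ccc(Nc2ccc([N+](=O)[O-])c3ncn[c:4]([O:8][CH3:5])c23)cc1Cl.[Cl-:1]`, which bonds change, and how large is the barrier?

Tutor: O8-C5 forms and C5-Cl1 breaks; those are the two bonds drawn as made and broken. The step is a halide displacement at carbon by an aryloxide. Now look at what surrounds those atoms. The substrate, the left-hand species, has two fused six-membered rings: one holds two nitrogens, and the other carries the nitro group and an amino link to a third ring, which bears chlorine and a methoxy group. C4 belongs to the ring with the two nitrogens and has a ring nitrogen beside it. O8 is drawn as an anion with one bond only, to C4. C5 is a methyl carbon with three hydrogens and Cl1.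

So, how far apart do these atoms stand? The reactant side has C5-Cl1 measuring 1.80 Å at the start of the path, and the product side has an O8-C5 distance of 1.45 Å at the product end. The structure in between has lengths of 1.91 Å for O8-C5 and 2.35 Å for C5-Cl1 in the transition state.

How much bonding does each of those contacts carry there? For that question, the charges and the Wiberg bond orders come from GFN2-xTB. The computed structure carries an O8-C5 bond order of 0.44 at the transition state beside a C5-Cl1 bond order of 0.42. And what of C4-O8, drawn single on the product side? The calculation assigns it a C4-O8 bond order of 1.39 at the transition state.

Which partner gives electrons? The substrate has given up charge at the transition state, and the chloromethane has taken up charge at the saddle point.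

That leaves your question on the height. Behind energies and structures stands OrbMol v2 (a neural network potential). Note that the zero is the complex of the two partners, with gas-phase free energy (Grimme's treatment of low modes, at 298 K and 1 atm), except where stated. This step has a 20.7 kcal/mol barrier. The path started from one starting conformer. The potential aims to copy ωB97M-V in def2-TZVPD.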